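The reactant `C=CO[C@H:9]([CH:8]=[CH2:10])[O:5][c:4]1cc[cH:11][cH:3][cH:1]1` is an aryl ether. Its oxygen O5 links the ring carbon C4 to C9, and C9 carries three things: O5, a vinyloxy group, and the vinyl group C8=C10. Next to C4 in the benzene ring stands C1, which bears a hydrogen.

Which bonds must change to reach `C=CO/[CH:9]=[CH:8]\[CH2:10][C@@H:1]1[C:4](=[O:5])C=C[CH:11]=[CH:3]1`? C1-C10 forms and O5-C9 breaks. C4-O5 rises to a double bond, as does C9-C8, while C8-C10 drops to a single bond. O5, C9, C8, C10, C1 and C4 make up the ring of six atoms at the transition state, which has the boat shape. The benzene ring ends as a cyclohexadienone, and C9 ends as part of an enol ether.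

How high would one set the barrier from the structures alone? The forecaster reasoned that the breaking bond lends C9 some cationic character, so that the oxygen remaining on C9 should ease the shift compared with a plain aryl allyl ether. It reasoned that the ring resists giving up its stabilisation, and that the boat should cost something against a chair. For the reaction energy, the forecaster argued that the gain of a carbonyl group should be outweighed by what the ring gives up, and it expected the new enol ether to soften that penalty, leaving the dienone above the reactant.

A convention comes before any energy: barriers are counted from the reactant at its lowest located minimum; unless something else is named they are given in electronic energy, in the gas phase, at ωB97M-V/def2-TZVP//B3LYP-D3(BJ)/def2-SVP. For this saddle point the calculation finds a barrier in electronic energy above the reactant at its lowest located minimum at ωB97M-V/def2-TZVP//B3LYP-D3(BJ)/def2-SVP in the gas phase that comes to 41.8 kcal/mol. The blind forecast of 29.0 kcal/mol for the barrier in electronic energy above the reactant at its lowest located minimum at ωB97M-V/def2-TZVP//B3LYP-D3(BJ)/def2-SVP in the gas phase came out 12.8 kcal/mol too low. On the energy of the dienone, the blind forecast of 5.0 kcal/mol for the reaction energy in electronic energy between the separate, relaxed molecules of the two sides at ωB97M-V/def2-TZVP//B3LYP-D3(BJ)/def2-SVP in the gas phase came out 7.1 kcal/mol too low.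

What does the kind of energy do to this number? As a start, going from electronic energy to electronic energy with zero-point energy at B3LYP-D3(BJ)/def2-SVP in the gas phase lowers the barrier, counted from the reactant at its lowest located minimum, by 1.5 kcal/mol. Next, going from electronic energy to enthalpy at B3LYP-D3(BJ)/def2-SVP in the gas phase lowers the barrier, counted from the reactant at its lowest located minimum, by 1.7 kcal/mol. With the harmonic entropy added, going from electronic energy to free energy (harmonic, 1 atm) at B3LYP-D3(BJ)/def2-SVP in the gas phase moves the barrier, counted from the reactant at its lowest located minimum, by 0.9 kcal/mol, which counts as about the same.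

Soft vibrations can be handled differently. In the treatment after Grimme each vibration's entropy lies between that of a harmonic oscillator and that of a free rotor, closer to the rotor the softer the vibration is, while zero-point energy and enthalpy stay harmonic. Treated this way, the step has a barrier in free energy (low modes after Grimme, 1 atm) above the reactant at its lowest located minimum at ωB97M-V/def2-TZVP//B3LYP-D3(BJ)/def2-SVP in the gas phase that comes to 40.6 kcal/mol. The other standard state leaves a barrier in free energy (low modes after Grimme, 1 M) above the reactant at its lowest located minimum at ωB97M-V/def2-TZVP//B3LYP-D3(BJ)/def2-SVP in the gas phase that comes to 40.6 kcal/mol.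

What do other levels give on the same geometries? Side by side, with the saddle point and the minima on both sides kept as optimised at B3LYP-D3(BJ)/def2-SVP, the barrier in electronic energy above the reactant at its lowest located minimum in the gas phase comes to 33.8 kcal/mol at B3LYP-D3(BJ)/def2-SVP, 31.5 kcal/mol at B3LYP-D3(BJ)/def2-TZVP, 44.0 kcal/mol at M06-2X/6-31G(d), 40.4 kcal/mol at ωB97X-D/def2-TZVP and 41.8 kcal/mol at ωB97M-V/def2-TZVP. For the bigger basis set, set against B3LYP-D3(BJ)/def2-SVP, B3LYP-D3(BJ)/def2-TZVP//B3LYP-D3(BJ)/def2-SVP lowers the barrier, counted from the reactant at its lowest located minimum, by 2.2 kcal/mol, both in electronic energy in the gas phase. Turning to another functional, set against B3LYP-D3(BJ)/def2-SVP, M06-2X/6-31G(d)//B3LYP-D3(BJ)/def2-SVP raises the barrier, counted from the reactant at its lowest located minimum, by 10.3 kcal/mol, both in electronic energy in the gas phase. Finally, set against B3LYP-D3(BJ)/def2-SVP, ωB97X-D/def2-TZVP//B3LYP-D3(BJ)/def2-SVP raises the barrier, counted from the reactant at its lowest located minimum, by 6.6 kcal/mol, both in electronic energy in the gas phase.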